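`CO[C:9]1=[CH:4][CH:2]=[CH:6][C@@H:8]1[SiH3:7]>>CO[C:9]1([SiH3:7])[CH:4]=[CH:2][CH:6]=[CH:8]1`

`Cc1ccc([C:9]2=[CH:4][CH:2]=[CH:6][C@H:8]2[SiH3:7])cc1>>Cc1ccc([C:9]2([SiH3:7])[CH:4]=[CH:2][CH:6]=[CH:8]2)cc1`

As drawn, from left to right, either reaction is a [1,5]-sigmatropic shift of a silyl group around a cyclopentadiene ring.

The methoxy member and the 4-methylphenyl member share the same core: a five-membered carbon ring with two double bonds, carrying a silyl group, a silicon with three hydrogens on it. Going round the ring, the atoms are C9, C4, C2, C6 and C8, and C8 and C9 are neighbours. In both reactants the double bonds are C9-C4 and C2-C6, and C8 is the saturated carbon, holding one hydrogen and the silicon, Si7.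

The bond changes are the same in both reactions. Si7-C9 forms and Si7-C8 breaks, so the silicon passes from C8 to its neighbour C9. C9-C4 drops to a single bond, C2-C6 drops to a single bond, C4-C2 rises to a double bond and C8-C6 rises to a double bond.

The one group that changes is on C9: in the methoxy member a methoxy group, joined through its oxygen, and in the 4-methylphenyl member a benzene ring with a methyl group across from the point of attachment. C9 gains a bond, so the changed group stands directly on a reacting atom.

Each product is again a cyclopentadiene, an isomer of its reactant. C9 is now the saturated ring carbon, bearing both the silyl group and the changed group, and C8 is a double-bond carbon that keeps its hydrogen.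

The energies in both media rest on the geometries optimised in the gas phase; the kind of energy and the level stay the same throughout: electronic energy, at B3LYP-D3(BJ)/def2-SVP; gaps of 1.0 kcal/mol or less are left uncalled; a barrier means, for both members, the height above the reactant at its lowest located minimum.

The methoxy member's barrier stands at 20.9 kcal/mol and the 4-methylphenyl member's at 17.0 kcal/mol in the gas phase: the two lie 3.9 kcal/mol apart, and the 4-methylphenyl member has the lower barrier.

The barriers in a conductor-like polarizable continuum model of acetonitrile are 20.9 kcal/mol for the methoxy member and 17.1 kcal/mol for the 4-methylphenyl member: the 4-methylphenyl member has the lower barrier, by 3.8 kcal/mol.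

The methoxy member's barrier moves by 0.0 kcal/mol from the gas phase to the conductor-like model of acetonitrile, the 4-methylphenyl member's by +0.1 kcal/mol; with its sign, as the 4-methylphenyl member's barrier less the methoxy member's, the gap reads -3.9 kcal/mol and then -3.8 kcal/mol: a move of 0.1 kcal/mol.

Across 132 counted pairs of 107 reactions in this class, a gap moves by 0.2 kcal/mol in the median where a barrier moves by 0.1 kcal/mol (sizes alone), and by 0.5 kcal/mol or less in eight pairs of ten; the order that is called in the gas phase, in 98 pairs, stands in the conductor-like model of acetonitrile in 95, is turned round in none and is too close to call in 3; the count takes in this pair too.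

Where a further pair of the class comes in, take the gap in the gas phase as the estimate of the gap in the conductor-like model of acetonitrile, usually to within 0.5 kcal/mol; the barriers themselves move no further in this class: 0.1 kcal/mol in the median against 0.2 kcal/mol; what is counted is what the change of medium does to a pair's gap, not the error of the continuum model.

The gap of this pair moves by 0.1 kcal/mol, which lies within the 0.5 kcal/mol that covers eight cases of ten; the pair's order holds: the 4-methylphenyl member has the lower barrier in the gas phase and in the conductor-like model of acetonitrile.

How often such an estimate holds was counted on some computed cases of the class; for further cases it may hold less often.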